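In `c1ccc(-c2cccc([C:2]3=[CH:5][C:6](=[O:10])[C:9](=[O:7])[O:4]3)c2)nc1>>c1ccc(-c2cccc([C:2]([CH:5]=[C:6]=[O:10])=[O:4])c2)nc1.[C-:9]#[O+:7]`, the bonds that have to break are O4-C9 and C9-C6.

As drawn, from left to right, this step is a loss of carbon monoxide from a furan-2,3-dione to an alpha-oxoketene.

No bond has to be made between atoms that were apart in the reactant: every other change lies between atoms already joined. The reactant holds a five-membered ring of O4, C2, C5, C6 and C9. C2 is bound to the ring oxygen O4, carries a double bond to C5 and bears an aryl group. C5 bears one hydrogen. C6 is a ketone carbon bearing O10. C9 is a carbonyl carbon bearing O7 and closes the ring through O4, so the two carbonyl carbons C6 and C9 are neighbours. The aryl group is a phenyl ring that has, meta to C2, a pyridine ring attached through the carbon next to its nitrogen. None of the bonds in this aryl group is among those that change.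

With O4-C9 and C9-C6 broken, the ring is open, and C9 and O7 leave as carbon monoxide, drawn with a triple bond between them, a formal minus charge on C9 and a formal plus charge on O7. An open chain stays behind. O4-C2 rises to a double bond, and C2 is now a ketone carbon bearing the aryl group. C5-C2 drops to a single bond. C6-C5 rises to a double bond, and C6 is now the ketene carbon, with double bonds to both C5 and O10, while C5 keeps its hydrogen.

Barriers from the reactant at its lowest located minimum, in electronic energy, in the gas phase, on geometries optimised at B3LYP-D3(BJ)/def2-SVP.

29.5 kcal/mol at M06-2X/def2-TZVP, 28.3 kcal/mol at ωB97M-V/def2-TZVP: this step's barrier moves by -1.2 kcal/mol between the two.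

The class's own record, 219 steps computed alike: a median move of -1.0 kcal/mol, eight of ten from -1.5 kcal/mol to -0.4 kcal/mol: this step lies inside that span.

For a next step of this class computed alike: add the class's median to the barrier at M06-2X/def2-TZVP and allow for 0.6 kcal/mol: so near the sum came to the barrier at ωB97M-V/def2-TZVP in eight of ten or more of these steps.

Tried on this step: 28.5 kcal/mol expected, 28.3 kcal/mol found at ωB97M-V/def2-TZVP: off by 0.2 kcal/mol, inside the allowance.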